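Start with the bonds, everyone, and read them off this drawing: `C[N+:4](=[CH2:2])[C-:5](C(F)(F)F)[C:7](C1CCC1)=[O:9]>>C[N:4]1[CH2:2][O:9][C:7](C2CCC2)=[C:5]1C(F)(F)F`. One new bond forms, C2-O9, between the methylene carbon and the carbonyl oxygen. Now look at what has to give way around it. N4-C2 drops to a single bond, and C7-O9 drops to a single bond. C5-C7 rises to a double bond. And the charges? As drawn, N4 carries a formal plus and C5 a formal minus, and the structure on the right carries neither. The trifluoromethyl group stays on C5, the four-membered carbon ring stays on C7, and the methyl group stays on N4. The product holds a new five-membered ring.

The step drawn here, read from left to right, is a ring closure of an acyl azomethine ylide to a 4-oxazoline.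

So what do you want to know about this step? How high is the saddle point between these two structures? From where do you count that height? Does the number stay put when the level of theory changes, or when a solvent comes in?

Before you quote anything, fix the terms: unless something else is named, an energy here is an electronic energy at ωB97M-V/def2-TZVP on geometries from B3LYP-D3(BJ)/def2-SVP in the gas phase and a barrier is counted from the reactant at its lowest located minimum. For the closure of C2-O9, the calculation gives a 1.8 kcal/mol barrier at ωB97M-V/def2-TZVP//B3LYP-D3(BJ)/def2-SVP in the gas phase, in electronic energy, above the reactant at its lowest located minimum.

Is that the one possible count? The path has a minimum of its own at its reactant end. Start there and you get a 1.5 kcal/mol barrier at ωB97M-V/def2-TZVP//B3LYP-D3(BJ)/def2-SVP in the gas phase, in electronic energy, above the minimum at the reactant end of the path.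

Now keep the geometries and change the level of theory. What do you see? The barrier in electronic energy above the reactant at its lowest located minimum in the gas phase, always with the saddle point and the minima on both sides as optimised at B3LYP-D3(BJ)/def2-SVP, comes to 4.1 kcal/mol at B3LYP-D3(BJ)/def2-SVP, 4.7 kcal/mol at M06-2X/6-311+G(d,p), 5.1 kcal/mol at M06-2X/6-31G(d), 2.9 kcal/mol at PBE0-D3(BJ)/def2-SVP and 1.8 kcal/mol at ωB97M-V/def2-TZVP.

Set two of these against the level that produced the geometries. With B3LYP-D3(BJ)/def2-SVP as the reference, M06-2X/6-311+G(d,p)//B3LYP-D3(BJ)/def2-SVP moves the barrier, counted from the reactant at its lowest located minimum, by no more than 0.6 kcal/mol, in electronic energy in the gas phase: the two values count as about the same. With B3LYP-D3(BJ)/def2-SVP as the reference, PBE0-D3(BJ)/def2-SVP//B3LYP-D3(BJ)/def2-SVP gives a barrier, counted from the reactant at its lowest located minimum, that is 1.2 kcal/mol lower, in electronic energy in the gas phase.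

Last, bring in a solvent. Take the polar one, with its two continuum models: going from the gas phase to a conductor-like polarizable continuum model of acetonitrile at B3LYP-D3(BJ)/def2-SVP, in electronic energy, moves the barrier, counted from the reactant at its lowest located minimum, by 0.8 kcal/mol: the two values count as about the same, and going from the gas phase to the SMD (solvation model based on density) continuum model of acetonitrile at B3LYP-D3(BJ)/def2-SVP, in electronic energy, moves the barrier, counted from the reactant at its lowest located minimum, by 0.2 kcal/mol: the two values count as about the same.

Now the other solvent, again with two models: going from the gas phase to a conductor-like polarizable continuum model of toluene at B3LYP-D3(BJ)/def2-SVP, in electronic energy, moves the barrier, counted from the reactant at its lowest located minimum, by 0.4 kcal/mol: the two values count as about the same, and going from the gas phase to the SMD (solvation model based on density) continuum model of toluene at B3LYP-D3(BJ)/def2-SVP, in electronic energy, moves the barrier, counted from the reactant at its lowest located minimum, by 0.0 kcal/mol: the two values count as about the same.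

Where does the step lead? It shows a reaction energy of -10.8 kcal/mol at B3LYP-D3(BJ)/def2-SVP in the gas phase, in electronic energy, between the minima at the two ends of the path. The step has a reaction energy of -17.7 kcal/mol at ωB97M-V/def2-TZVP//B3LYP-D3(BJ)/def2-SVP in the gas phase, in electronic energy, between the minima at the two ends of the path.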